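The forecaster thought of one question on seeing `CC[C:3]#[N+:8][O-:6].C[C:7]([N+](=O)[O-])=[CH2:9]>>CC[C:3]1=[N:8][O:6][CH2:9][C@@:7]1(C)[N+](=O)[O-]`: which end of the new ring would run ahead. As drawn, from left to right, this step is a 1,3-dipolar cycloaddition of a nitrile oxide to an alkene. Partner A is `CC[C:3]#[N+:8][O-:6]`, which bears C3, O6 and N8, and partner B is `[CH2:9]=[C:7](C)[N+](=O)[O-]`, which bears C7 and C9. In the drawing, C3 carries an ethyl group, C7 carries a methyl group and a nitro group, and C9 is a methylene end. Two bonds form, C3-C7 and O6-C9, while C7-C9 drops to a single bond and C3-N8 drops from a triple to a double bond. The product ring holds five atoms: C3, N8, O6, C9 and C7.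

The forecaster reasoned that the nitro group would draw density out of the alkene and make C9 the electrophilic end. It mistakenly thought the nitrile oxide nucleophilic at carbon and electrophilic at oxygen, when in fact the oxygen is the nucleophilic end and the carbon the electrophilic one. From that mistaken premise, the forecaster concluded that the pairing drawn here would fall short of the best donor-acceptor pairing. Approach of C3 to C7 should be the harder one, given the methyl and nitro groups on C7. The forecaster judged that C3-C7 should lag and that O6-C9 should be the more developed bond. Both bonds were expected to stay stretched relative to the final ring bonds, with C3-C7 the longer of the two. The forecaster judged the geometry central. The forecaster reasoned that a bimolecular step would pay a free-energy cost for lost translational and rotational entropy on top of its electronic barrier. The supposedly mismatched pairing and the quaternary centre at C7 should add further to that cost.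

The calculation locates a saddle point with a single imaginary frequency of 447i cm-1. The path has a single stage. The optimised structure has C3-C7 at 2.24 Å at the transition state. The forecast of 2.30 Å for C3-C7 proved 0.06 Å too long, which counts as a hit. Between the oxygen and the methylene end, the saddle point has O6-C9 at 2.11 Å. On this distance, the forecast of 2.20 Å for O6-C9 proved 0.09 Å too long, which counts as a hit. The product ring has C3-C7 at 1.53 Å at the product end of the path and O6-C9 at 1.44 Å.

Bond orders are Wiberg bond orders in the IAO basis and charges are IAO charges, at B3LYP-D3(BJ)/def2-SVP. The forming bonds show a bond order of 0.27 for C3-C7 at the transition state and a bond order of 0.32 for O6-C9. The bonds already present in the partners show a bond order of 2.14 for C3-N8, a bond order of 1.52 for C7-C9 and a bond order of 1.37 for N8-O6. C3-C7 has made 28% of its change in bond order, and O6-C9 has made 34% of its change in bond order. Along the path O6-C9 and C3-C7 change together. On average the two forming bonds stand at 31% of their change in bond order at the transition state. The blind forecast that the transition state would be central does not hold: the saddle point is early.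

Energies come next. Unless something else is named, barriers are counted from the separated molecules and given in free energy (harmonic, 1 M), in the gas phase, at ωB97M-V/def2-TZVP//B3LYP-D3(BJ)/def2-SVP. Partner A has the HOMO of partner A at -6.8 eV at B3LYP-D3(BJ)/def2-SVP and the LUMO of partner A at 0.6 eV at B3LYP-D3(BJ)/def2-SVP. Partner B has the HOMO of partner B at -8.1 eV at B3LYP-D3(BJ)/def2-SVP and the LUMO of partner B at -2.5 eV at B3LYP-D3(BJ)/def2-SVP. Of the two pairings, the gap from the HOMO of partner A to the LUMO of partner B at B3LYP-D3(BJ)/def2-SVP, 4.3 eV, is smaller than the gap from the HOMO of partner B to the LUMO of partner A at B3LYP-D3(BJ)/def2-SVP, 8.6 eV. At the saddle point, partner A has given up 0.07 e of charge at the transition state, and partner B has taken up 0.07 e of charge at the transition state. Distortion and interaction complete the electronic account: the 19.9 kcal/mol of electronic energy to distort partner A, the 7.0 kcal/mol of electronic energy to distort partner B and the electronic interaction energy of -20.0 kcal/mol between them add up to the barrier of 6.9 kcal/mol in electronic energy above the separated molecules at B3LYP-D3(BJ)/def2-SVP in the gas phase. The step as a whole comes with a -30.4 kcal/mol reaction energy between the separate, relaxed molecules of the two sides, in free energy (harmonic, 1 M) at ωB97M-V/def2-TZVP//B3LYP-D3(BJ)/def2-SVP in the gas phase. The crossing itself has a barrier that comes to 24.1 kcal/mol above the separated molecules, in free energy (harmonic, 1 M) at ωB97M-V/def2-TZVP//B3LYP-D3(BJ)/def2-SVP in the gas phase. The blind forecast of 24.0 kcal/mol for the barrier in free energy (harmonic, 1 M) above the separated molecules at ωB97M-V/def2-TZVP//B3LYP-D3(BJ)/def2-SVP in the gas phase proved 0.1 kcal/mol too low, which counts as a hit.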